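I read the drawing before anything else. The two reactants are `[O:6]=[CH2:8]` and `C[C:2](N)([OH:7])[CH2:4]N`. C2 carries a methyl group, an amino group, the hydroxyl group O7-H7 and the methylene carbon C4. C4 itself bears a second amino group. The other reactant has only the carbonyl pair, C8 and O6.

Now the products, `C[C:2](N)=[O:7]` and `N[CH2:4][CH2:8][OH:6]`. I compare the pictures. C8-C4 forms. O6-H7 forms. C4-C2 breaks. H7-O7 breaks. C2-O7 rises to a double bond, and C8-O6 drops to a single bond. I count the reacting atoms: C2, C4, C8, O6, H7, O7. They make a ring of six atoms at the transition state.

What would one expect from the structures alone? The forecaster reasoned that C4 is a saturated carbon with no pi system to help the handover. It thought that this should make the transfer costly. The forecaster argued that the amino group on C2 would stabilise the positive character developing there. It reasoned that the small carbonyl partner should be a strong electrophile. The forecaster concluded that these features would bring the cost down to a moderate level. On the ring itself, the forecaster thought that O7 would need alkoxide character for C2 to release C4. It reasoned that a protonated O6 should sharpen C8 as an electrophile, and that moving a proton between two oxygens should be easy. It therefore expected H7-O7 to be clearly stretched and C8-C4 to be long at the saddle point, with H7-O7 the further along of the two.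

Bond orders (Wiberg, IAO basis) and IAO charges are ours, at B3LYP-D3(BJ)/def2-SVP on the geometries of the RGD1 data set. The saddle point and the energies are that set's own: electronic energies at B3LYP-D3/TZVP in the gas phase, each side as the set optimised it, each molecule on its own. The set assigned the saddle point to this reaction with a trained classifier, and it reports no path followed from it at a DFT level.

I take the geometry of the ring. The optimised saddle point has 2.31 Å for C8-C4 and 1.55 Å for O6-H7 and 2.39 Å for C4-C2 and 1.01 Å for H7-O7 at the transition state. For the new carbon-carbon contact: the forecast of 2.15 Å for C8-C4 is 0.16 Å shorter than the calculated value. The forecast of 1.35 Å for H7-O7 is 0.34 Å longer than the calculated value.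

How far has each bond come? I look at the shares: C4-C2 has made 63% of its change in bond order, and C8-C4 has made 34% of its change in bond order. The proton's two bonds come next: H7-O7 has made 22% of its change in bond order, and O6-H7 has made 20% of its change in bond order. I commit to what is settled: C4-C2 is further along than C8-C4 at the transition state. Likewise, C4-C2 is further along than H7-O7 at the transition state. As to the pair that was compared blind, the blind forecast that H7-O7 would be further along than C8-C4 at the transition state has the numbers leaning against it: they put C8-C4 ahead, though not by enough on every measure for a firm call. Over the whole ring, the four forming and breaking bonds have made 35% of their change in bond order on average at the transition state, and this is an early transition state.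

Now the height. The calculation finds a barrier of 48.0 kcal/mol above the separate reactants. Set against that number, the blind forecast of 40.0 kcal/mol for the barrier lies 8.0 kcal/mol under the calculated value. Comparing the two sides gives a reaction energy of -22.4 kcal/mol. The way back then faces a reverse barrier above the separate products that comes to 70.4 kcal/mol. A second calculation, at the more reliable ωB97M-V/def2-TZVP//B3LYP-D3(BJ)/def2-SVP and with each molecule at its lowest located minimum, gives this step a forward barrier of 58.7 kcal/mol.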